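`CC(=O)[C:8]#[N+:9][O-:3].CO/[CH:4]=[CH:7]/C`

The ring in which the bonds change has five atoms: C8, N9 and O3 from one molecule, C7 and C4 from the other. The molecule that brings three of them is `CC(=O)[C:8]#[N+:9][O-:3]`, a nitrile oxide. It is a short straight chain of carbon C8, nitrogen N9 and oxygen O3, drawn with a formal plus charge on N9 and a formal minus charge on O3. C8 has no hydrogen; its one substituent is an acetyl group, attached through the carbonyl carbon. The molecule that brings the other two is `CO/[CH:4]=[CH:7]/C`, an alkene drawn as the (E) isomer. C4 and C7 each keep one hydrogen. C4 carries a methoxy group, attached through its oxygen, and C7 carries a methyl group.

Two new bonds form in this one step. C8-C7 ties the carbon end of the nitrile oxide to the alkene carbon with the methyl group, and O3-C4 ties the oxygen end to the alkene carbon with the methoxy group. As drawn, C8-N9 goes from a triple to a double bond, and C7-C4 drops to a single bond.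

The product is `CO[C@@H:4]1[O:3][N:9]=[C:8](C(C)=O)[C@H:7]1C`, an isoxazoline. Its ring of five atoms runs from O3 to N9, on to C8, C7 and C4, and back to O3, and its one ring double bond lies between N9 and C8. The acetyl group stays on C8, with its carbonyl intact outside the ring. The methyl group stays on C7, the ring carbon between C8 and C4. The methoxy group stays on C4, which now carries two oxygens, the ring oxygen O3 and the methoxy oxygen. C4 and C7 are both stereocentres in the product as drawn.

30 reactions that we have computed ourselves make up a card of this reaction's class: each, as drawn, a 1,3-dipolar cycloaddition of a nitrile oxide to an alkene, each with a path that joins its two ends; all of them pair a nitrile oxide with an (E)-1,2-disubstituted alkene, come from parent structures in which the group on the nitrile oxide's carbon and the (E) group across the double bond from the methyl group are varied, and have 9 to 11 non-hydrogen atoms in all. Energies are electronic energies at ωB97M-V/def2-TZVP//B3LYP-D3(BJ)/def2-SVP in the gas phase; a barrier counts from the separated molecules. From 8.8 kcal/mol to 14.7 kcal/mol run the middle eight tenths of the card's barriers; the median of all is 11.7 kcal/mol. How far such an estimate carries, the members show: left out in turn and given the median of the others, they are missed by 2.4 kcal/mol on the mean; for 43% of them the estimate lies within two kcal/mol. For this reaction the estimate, the median of the other members, is 11.9 kcal/mol. Calculated, the barrier is 8.1 kcal/mol. This barrier lies under the lower end of the span in which eight of ten of the card's barriers lie. The estimate missed by 3.8 kcal/mol, too high; that is larger than the card's mean error of 2.4 kcal/mol. At the saddle point, for C8-C7 eight of ten of the card's reactions have 2.12 Å to 2.23 Å, the card estimates 2.19 Å, and the calculation gives 2.26 Å; for O3-C4 eight of ten of the card's reactions have 2.19 Å to 2.61 Å, the card estimates 2.38 Å, and the calculation gives 2.81 Å. Judged by how far the bond changes have come, the transition state is early.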